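A: On seeing `C[C:5](C)([O:9]O)/[CH:1]=[CH:3]/O>>C[C:5](C)=[CH:1][C@H:3](O)[O:9]O`, the forecaster thought of a hydroperoxy group shifting from one terminus of a three-carbon frame to the other. The forecaster pictured O9 bridging both termini in a single transition state.

B: What do the drawn structures fix before any reasoning?

A: In the reactant `C[C:5](C)(/[CH:1]=[CH:3]/O)[O:9]O` O9 sits on C5, the carbon with two methyl groups. In the product `C[C:5](C)=[CH:1][C@H:3](O)[O:9]O` O9 sits on C3, the carbon with the hydroxyl group. C5-O9 breaks and C3-O9 forms. C1-C3 drops to a single bond and C5-C1 rises to a double bond. The reacting atoms form a ring of four.

B: How did the forecaster argue toward a barrier?

A: The forecaster judged such a four-centre shift to be costly for want of good overlap. It reasoned that the two methyl groups would support positive character growing on the carbon that gives up the oxygen. It thought the hydroxyl lone pair could feed the receiving carbon, and it thought the oxygen-oxygen link could take up negative character. The forecaster concluded that this help would soften the cost only in part.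

B: And the geometry?

A: The forecaster expected the oxygen to stand roughly equally distant from the two carbons. It expected the breaking bond to be slightly the longer one, since the tertiary carbon should release the oxygen sooner than the other carbon captures it. The transition state was expected to be central.

B: Then the saddle point itself. Where is O9?

A: The calculation gives 2.21 Å for C3-O9 and 2.23 Å for C5-O9 at the transition state.

B: Distances are one measure. What of the bond orders?

A: A word on definitions: the charges are IAO charges and the bond orders are of Wiberg's kind, in the IAO basis, at B3LYP-D3(BJ)/def2-SVP on the data set's geometries. The calculation gives a bond order of 0.31 for C3-O9 at the transition state and a bond order of 0.30 for C5-O9. In the carbon frame it gives a bond order of 1.37 for C1-C3 and a bond order of 1.44 for C5-C1.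

B: How far has each oxygen bond come?

A: On each bond's share: C3-O9 has made 33% of its change in bond order, and C5-O9 has made 69% of its change in bond order. On the mean of the pair: the two forming and breaking bonds have made 51% of their change in bond order on average.

B: Is charge separated there?

A: The calculation puts -0.42 e on O9, with 0.19 e on C3 and 0.17 e on C5.

B: Now the energies. Under which convention?

A: For what comes next, the level is B3LYP-D3/TZVP in the gas phase and the energies are given in electronic energy, unless something else is named; a barrier is counted from the reactant as the data set optimised it on its own. Bond orders and charges are ours, at B3LYP-D3(BJ)/def2-SVP on the geometries of the RGD1 data set; the energies are that set's own, at B3LYP-D3/TZVP; the set assigned the saddle point to this reaction with a trained classifier, and it reports no path followed from it at a DFT level.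

B: How high is the step?

A: The calculation gives a 40.1 kcal/mol barrier in electronic energy at B3LYP-D3/TZVP in the gas phase (above the reactant as the data set optimised it on its own).

B: And the two sides against each other?

A: The calculation gives a reaction energy in electronic energy at B3LYP-D3/TZVP in the gas phase (between the molecules of the two sides, each as the data set optimised it on its own) that comes to -3.0 kcal/mol. For the back reaction it gives a reverse barrier in electronic energy at B3LYP-D3/TZVP in the gas phase (above the product as the data set optimised it on its own) that comes to 43.1 kcal/mol.

B: Then item by item. The barrier?

A: On the barrier: the blind forecast of 36.0 kcal/mol for the barrier in electronic energy at B3LYP-D3/TZVP in the gas phase (above the reactant as the data set optimised it on its own) came out 4.1 kcal/mol too low.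

B: The forming bond?

A: On C3-O9: the blind forecast of 2.05 Å for C3-O9 at the transition state came out 0.16 Å too short.

B: The breaking bond?

A: On C5-O9: the forecast of 2.15 Å for C5-O9 came out 0.08 Å too short, which counts as a hit.

B: And the position of the saddle point?

A: On that: the blind forecast that the transition state would be central holds: the transition state is central.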